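Begin with what is drawn: `[CH2:1]1/[C:6](COc2ccc(F)cc21)=[CH:4]/C=C/c1ccccc1.[N:7]1([O:5])C(c2ccccc2C1=O)=O>>c12cc(F)ccc2OC/[C:6](=[CH:4]\C=C\c2ccccc2)[CH:1]1.c12C([N:7](C(=O)c2cccc1)[OH:5])=O`.

As drawn, the step is a hydrogen atom transfer to the phthalimide N-oxyl radical.

What do the drawings alone settle? On the left, C1 is a ring carbon that carries H1. It is bonded to C6 and to the fluorinated benzene ring. C6 is doubly bonded to C4, and the chain runs on through a second alkene to a phenyl group. O5 sits on N7 of the phthalimide oxyl. On the right, C1-H1 is broken and H1-O5 is formed. The drawings say nothing on two matters: how much the step costs, and where H1 stands between C1 and O5 at the saddle.

The forecaster saw the drawings, the changing bonds, the method and the questions, and no number. The forecaster reasoned that C1 was doubly activated by the aromatic ring and by the double bond between C6 and C4. It reasoned that the resulting radical could spread over the ring and along the dienyl chain, so C1-H1 should be unusually weak. H1-O5 was expected to be considerably stronger, so the step should release energy. The forecaster thought the oxyl radical was electrophilic and that charge donated by the substrate should help at the saddle point. These effects should lower the barrier, but the forecaster reasoned that delocalisation would be incomplete at the transition state and that planarising C1 would carry a cost. Because the step should release energy, the transition state was expected to be early, with C1-H1 only moderately stretched and H1-O5 slightly longer.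

Under what terms does an energy count here?

Barriers count from the two partners' complex, in gas-phase electronic energy. Both energies and geometries were produced by OrbMol v2 (a neural network potential). The potential imitates ωB97M-V with def2-TZVPD. A small network trained on like steps at the potential's target DFT level corrected each electronic energy.

How high, then, is the barrier? The calculation shows a 14.8 kcal/mol barrier, and the blind guess of 8.0 kcal/mol for the barrier turned out 6.8 kcal/mol too low. The barrier is counted from a single conformer and arrangement of the partners, and a lower one is not ruled out.

What separates the two sides in energy? This step has an energy change of -11.1 kcal/mol from start to end of the path, the products staying together as one complex.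

Do the bonds around the reacting atoms respond as well? The drawings keep C1-C6 and N7-O5 single and C6-C4 double on both sides, so only the distances can speak here. The optimised structures have a C1-C6 separation of 1.50 Å at the path's start, a C1-C6 distance of 1.45 Å at the saddle point and a C1-C6 distance of 1.37 Å at the path's end. On the radical's side, the computed geometries show N7-O5 of length 1.25 Å in the path's first minimum, an N7-O5 distance of 1.30 Å at the transition state and an N7-O5 distance of 1.36 Å at the path's end. Out on the chain there is a C6-C4 distance of 1.34 Å at the reactant end of the path, a C6-C4 distance of 1.35 Å in the transition state and a C6-C4 distance of 1.41 Å at the end of the path.

That leaves H1 itself, and its two distances have to be asked for one at a time. The oxygen side shows an H1-O5 separation of 0.97 Å at the path's end and an H1-O5 distance of 1.35 Å at the saddle. The forecast of 1.30 Å for H1-O5 turned out 0.05 Å too short.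

The carbon side has a C1-H1 distance of 1.10 Å at the reactant end and a C1-H1 distance of 1.25 Å at the saddle point. As for this bond, the forecast of 1.25 Å for C1-H1 proved right to the printed digit. Zero-point energy is not part of the electronic energies, while a hydrogen moves in this step.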